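The reaction as drawn is `Clc1cccc([N+:6]([BH3-:7])=[CH2:3])c1>>Clc1cccc([N:6]([BH2:7])[CH3:3])c1`. On the left, N6 carries three groups: a phenyl ring with a chlorine atom meta to N6, the boron atom B7, and the methylene carbon C3, which is joined to N6 by a double bond. The step drawn here, read from left to right, is a hydride shift from boron to carbon in the Lewis adduct of a borane and an imine. The step starts from the Lewis adduct of the borane and the imine, and the B-N bond stays; the saddle point and the path are computed here for that adduct alone, in the gas phase. In the reactant `[BH3-:7][N+:6](=[CH2:3])c1cccc(Cl)c1`, N6 bears a formal positive charge and B7 a formal negative charge. B7 holds three hydrogens, H7 among them, and C3 holds two hydrogens. B7 and C3 are both bonded to N6, so H7 is transferred between two neighbours of the same nitrogen atom. The bond B7-H7 breaks and the new bond H7-C3 forms. C3-N6 drops to a single bond. The product `[BH2:7][N:6]([CH3:3])c1cccc(Cl)c1` has a methyl group on N6, formed from C3 and H7, and its boron atom B7 holds two hydrogens; neither N6 nor B7 bears a formal charge. In this class one molecule passes through the saddle point; level, geometries and harmonic frequencies: B3LYP-D3(BJ)/def2-SVP, gas phase; both barriers count from the reactant at its lowest located minimum. To the electronic barrier is added the change in zero-point energy, the energy that a molecule's vibrations keep even at absolute zero. This step has an electronic barrier of 26.2 kcal/mol; with zero-point energy it stands at 24.7 kcal/mol: a correction of -1.5 kcal/mol. -1.4 kcal/mol is the median correction over 108 of the class's steps, and -1.7 kcal/mol to -0.9 kcal/mol holds four in five of them; the step told here lies inside that range. Taking 1.4 kcal/mol off the electronic barrier of each of these steps gave the one with zero-point energy to within 0.5 kcal/mol in at least four cases in five: the margin to keep. 26.2 kcal/mol less 1.4 kcal/mol leaves 24.8 kcal/mol; computed: 24.7 kcal/mol; the gap, 0.1 kcal/mol, lies inside the margin.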